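Start with the drawing. The ethyl member joins the diazo compound `CC[CH:8]=[N+:7]=[N-:1]` to the alkyne `C[C:5]#[C:3]C1CCC1`. Its diazo carbon, C8, carries one hydrogen and the ethyl group, and its end nitrogen is N1. The alkyne has a cyclobutyl ring on C3 and a methyl group on C5. The second member keeps that alkyne and puts a methoxycarbonyl group on C8, giving `COC(=O)C=[N+]=[N-]`. With labels, the ethyl reaction is drawn as `CC[CH:8]=[N+:7]=[N-:1].C[C:5]#[C:3]C1CCC1>>CC[C@H:8]1[N:7]=[N:1][C:5](C)=[C:3]1C1CCC1`. Two bonds form, C8-C3 and N1-C5, and a ring of five atoms closes with both nitrogens in it. C8-N7 drops to a single bond, and the triple bond between C3 and C5 is drawn double in the ring. The products are `CC[C@H:8]1[N:7]=[N:1][C:5](C)=[C:3]1C1CCC1` and `COC(=O)[C@@H:8]1[N:7]=[N:1][C:5](C)=[C:3]1C1CCC1`. The one change sits directly on C8, an atom that gains a bond.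

The forecaster reasoned from the structures alone that the diazo compound would attack C3 through its carbon end. It reasoned that the group on C8 should therefore set the pace. It thought that a weak donor such as ethyl would lift the occupied orbital on C8 and make that carbon a better nucleophile. The forecaster expected the methoxycarbonyl group to do the opposite and pull density away from C8. It also argued that the ester would stabilise the starting diazo compound by conjugation that would have to be given up as the ring forms. The forecaster assumed that the plain dialkyl alkyne would offer the ester no way to make up for this. The forecaster concluded that the ethyl member would have the lower barrier, and it guessed a size for the gap.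

Energies are given in electronic energy at ωB97M-V/def2-TZVP//B3LYP-D3(BJ)/def2-SVP in the gas phase and a barrier is counted from the separated molecules, unless something else is named. The blind forecast that the ethyl member would have the lower barrier holds: the barrier in electronic energy above the separated molecules at ωB97M-V/def2-TZVP//B3LYP-D3(BJ)/def2-SVP in the gas phase for the ethyl member, 16.0 kcal/mol, is lower than that for the methoxycarbonyl member, 20.0 kcal/mol. On the size of the gap, the blind forecast of 4.0 kcal/mol for the gap by which the ethyl member would lie below the other, both barriers taken in electronic energy above the separated molecules at ωB97M-V/def2-TZVP//B3LYP-D3(BJ)/def2-SVP in the gas phase, came out exactly right, which counts as a hit. In the calculation, the barrier in electronic energy above the separated molecules at ωB97M-V/def2-TZVP//B3LYP-D3(BJ)/def2-SVP in the gas phase of the ethyl member lies 4.0 kcal/mol below that of the methoxycarbonyl member. The same saddle points give a second pair of barriers: the barrier in electronic energy above the separated molecules at B3LYP-D3(BJ)/def2-SVP in the gas phase for the ethyl member, 12.8 kcal/mol, is lower than that for the methoxycarbonyl member, 15.5 kcal/mol.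

Now to each transition state, where the reacting atoms form a ring of five atoms in both members. By bond order is meant the Wiberg bond order in the IAO basis, by charge the IAO charge, at B3LYP-D3(BJ)/def2-SVP. The transition state is early in both members. The group stands on C8. The bond to ask about is C8-C3, and then N1-C5 at the far end of the ring. The two members are about the same in the share of its change in bond order that C8-C3 has made, the share of its change in bond order that N1-C5 has made and the charge on C5, all at the transition state. Where the step ends, the reaction energy in electronic energy between the separate, relaxed molecules of the two sides at ωB97M-V/def2-TZVP//B3LYP-D3(BJ)/def2-SVP in the gas phase for the methoxycarbonyl member, -48.6 kcal/mol, is higher than that for the ethyl member, -58.0 kcal/mol.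

Back at the transition state, the atoms that differ are the two carbons of the new bond and the end nitrogen. On the carbon that carries the group, the charge on C8 at the transition state of the methoxycarbonyl member, -0.18 e, is more negative than that at the transition state of the ethyl member, -0.13 e. Its partner in the new bond is C3, and the charge on C3 at the transition state of the methoxycarbonyl member, -0.07 e, is more positive than that at the transition state of the ethyl member, -0.10 e. At the nitrogen end, the charge on N1 at the transition state of the ethyl member, -0.12 e, is more negative than that at the transition state of the methoxycarbonyl member, -0.07 e.

Does the charge on N1 go along with the barrier here?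

In this pair the lower barrier in electronic energy above the separated molecules at ωB97M-V/def2-TZVP//B3LYP-D3(BJ)/def2-SVP in the gas phase goes with the more negative charge on N1 at the transition state.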